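`O=C1CC[N+:7](=[CH2:1])[N-:4]1.C1CC1[CH:6]=[CH2:8]>>O=C1CC[N:7]2[CH2:1][C@H:6](C3CC3)[CH2:8][N:4]12`

`O=C1CC[N+:7](=[CH2:1])[N-:4]1.N#CC[CH:6]=[CH2:8]>>N#CC[C@@H:6]1[CH2:1][N:7]2CCC(=O)[N:4]2[CH2:8]1`

Read from left to right, both reactions drawn here are of one class: each is a 1,3-dipolar cycloaddition of an azomethine imine to an alkene.

What stays the same in the cyclopropyl member and the cyanomethyl member is the dipole: a five-membered ring holding a carbonyl carbon, two methylene carbons and two nitrogens. N4 is the ring nitrogen next to the carbonyl carbon and carries the formal minus charge. N7 carries the formal plus charge and has an exocyclic double bond to the methylene carbon C1. The partner in each member is an alkene with one substituent: C6 is the substituted carbon and C8 the terminal methylene. Two bonds form, C1-C6 and N4-C8, and no bond breaks. C1-N7 drops to a single bond, and C6-C8 drops to a single bond. The one group that is changed stands on C6, directly on an atom of the new C1-C6 bond. In the cyclopropyl member it is a three-membered carbon ring joined through one of its carbons. In the cyanomethyl member it is a methylene carbon bonded to C6 and carrying the cyano group. Each product is a neutral bicycle of two five-membered rings sharing the nitrogen-nitrogen bond, with the carbonyl group kept. The varied group stays on C6, now a stereocentre.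

Either member's barrier starts from the separated molecules; no lower barrier is named where the two lie within 1.0 kcal/mol; each structure is the one optimised in the gas phase, with the solvent model added by a single-point calculation; electronic energy and the level B3LYP-D3(BJ)/def2-SVP apply to every barrier here.

For the cyclopropyl member the barrier in the gas phase is 7.7 kcal/mol, for the cyanomethyl member it is 5.3 kcal/mol; the cyanomethyl member's is the lower by 2.4 kcal/mol.

The cyclopropyl member's barrier stands at 10.1 kcal/mol and the cyanomethyl member's at 8.2 kcal/mol in a conductor-like polarizable continuum model of toluene; the cyanomethyl member's is the lower by 1.9 kcal/mol.

Between the gas phase and the conductor-like model of toluene the two barriers move by +2.4 kcal/mol (the cyclopropyl member) and +2.9 kcal/mol (the cyanomethyl member); taken as the cyanomethyl member's barrier less the cyclopropyl member's, the gap is -2.4 kcal/mol in the gas phase and -1.9 kcal/mol in the conductor-like model of toluene, a move of 0.5 kcal/mol.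

With 94 pairs of 113 reactions of this class counted, the same change of medium moves a barrier by 2.1 kcal/mol in the median and a pair's gap by 0.4 kcal/mol, sizes without sign; eight of ten gaps move by 0.7 kcal/mol or less; where the gap is called in the gas phase, in 63 pairs, the order holds in the conductor-like model of toluene in 63, turns in none and is too close to call in none; this pair is among those counted.

As for a further pair of this class, what the gap is in the gas phase serves as the estimate in the conductor-like model of toluene, and eight of ten stay within 0.7 kcal/mol of that; against a gap's 0.4 kcal/mol, a barrier's own median move is 2.1 kcal/mol: twice as much or more; what is counted is what the change of medium does to a pair's gap, not the error of the continuum model.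

Here the gap moves by 0.5 kcal/mol, which is within the allowance of 0.7 kcal/mol; and the order stands: the lower barrier is the cyanomethyl member's in the gas phase and in the conductor-like model of toluene.

How often such an estimate holds was counted on some computed cases of the class; for further cases it may hold less often.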